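Let us put the step on the board and read off what sits on each reacting atom: `CC[C:5]#[N+:8][O-:6].CC[C:9]#[C:3]C>>CC[c:5]1[n:8][o:6][c:3](C)[c:9]1CC`. On the left we have two small molecules. In the first, C5 carries an ethyl group and is drawn with a triple bond to N8, which bears a formal positive charge; N8 is bonded to O6, which bears a formal negative charge. In the second, C9 and C3 are joined by a triple bond; C9 carries an ethyl group and C3 a methyl group. The step drawn here, read from left to right, is a 1,3-dipolar cycloaddition of a nitrile oxide to an alkyne.

Now we take the coloured chalk and mark the new connections. Two bonds form, C5-C9 and O6-C3, and each joins an end of the chain C5, N8, O6 to an end of the unit C9-C3. The drawing pairs C5, with its ethyl group, with C9, which has an ethyl group too, and it pairs O6 with C3, which has the methyl group. On the right we see one molecule with a five-membered ring and no formal charges on it. In that ring N8 keeps its bonds to C5 and O6, and C9 stays bonded to C3. The methyl group stands on C3, next to O6, and the ethyl groups stand on the neighbouring atoms C5 and C9.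

That is what the drawing can tell us, so we agree on our terms and turn to the calculation. Here the level is B3LYP-D3(BJ)/def2-SVP in the gas phase, energies are told in electronic energy and a barrier is measured from the complex of the two partners, save where something else is named. Charges are IAO charges and bond orders are Wiberg bond orders in the IAO basis.

From here on we keep our eyes on C5, C9, O6 and C3. Where does the transition state lie? 23% of the stretch of the path in which the bonds change lies before the transition state. Turning to the pairs C5 and C9, O6 and C3, at 23% of the stretch of the path in which the bonds change, the electronic energy at B3LYP-D3(BJ)/def2-SVP in the gas phase is 19.1 kcal/mol above the complex of the two partners, with C5-C9 at 2.25 Å (bond order 0.26), O6-C3 at 2.35 Å (0.19).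

How high is the climb from the complex? It comes out as a barrier of 19.1 kcal/mol in electronic energy above the complex of the two partners at B3LYP-D3(BJ)/def2-SVP in the gas phase. Beside it stands a barrier of 21.7 kcal/mol in electronic energy above the complex of the two partners at ωB97M-V/def2-TZVP//B3LYP-D3(BJ)/def2-SVP in the gas phase.

How far have the two forming bonds come at the transition state? Early or late is judged here by the bond orders: on average the two forming bonds have come 19% of their way at the transition state (early under 40%, late over 60%), which makes it early; the place on the way, in per cent of the stretch, is a second measure. Along the path the bonds change in one stage.

What do C5-C9 and O6-C3 look like further along? At 99% of the stretch of the path in which the bonds change, the electronic energy at B3LYP-D3(BJ)/def2-SVP in the gas phase is 58.9 kcal/mol below the complex of the two partners, with C5-C9 at 1.48 Å (bond order 1.16), O6-C3 at 1.44 Å (1.06). The point at 99% of that stretch is not the path's end: its energy stands 13.9 kcal/mol above the minimum at the product end of the path. The calculation gives a reaction energy of -72.8 kcal/mol in electronic energy between the minima at the two ends of the path at B3LYP-D3(BJ)/def2-SVP in the gas phase.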